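`F[C:9]1=[CH:10][CH2:1][CH:8]=[CH:4][CH2:5]1>>F[c:9]1[cH:10][cH:1][cH:8][cH:4][cH:5]1.[H][H]`

`Fc1cccc([C:9]2=[CH:10][CH2:1][CH:8]=[CH:4][CH2:5]2)c1>>Fc1cccc(-[c:9]2[cH:10][cH:1][cH:8][cH:4][cH:5]2)c1.[H][H]`

The two reactions drawn here belong to one class: read from left to right, each is a loss of dihydrogen from a cyclohexa-1,4-diene to an arene.

The single change between the two structures is the group on C9. In the fluoro member, the reaction drawn at the top, that group is a fluorine atom. In the 3-fluorophenyl member, the reaction drawn beneath it, the group is a phenyl ring joined to C9 by a carbon-carbon single bond and bearing a fluorine atom at its meta position. The rest of the two reactants is identical: a six-membered carbon ring, running C9, C10, C1, C8, C4, C5, with double bonds at C10-C9 and C4-C8 and with two methylene carbons, C1 and C5. In both members the H1-C1 bond breaks, the C5-H5 bond breaks, and the new H1-H5 bond forms. C9 is an end of none of these three bonds. It is bonded directly to C5, an atom that loses a bond, and the changed group therefore sits next to a reacting atom. The six ring carbons end up as an arene ring. The fluoro member gives fluorobenzene, the 3-fluorophenyl member a biphenyl carrying one fluorine atom, and each also gives dihydrogen.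

Both media are asked on one set of geometries, optimised in the gas phase; either member's barrier starts from the reactant at its lowest located minimum; two barriers that lie 1.0 kcal/mol or less apart count as too close to call; electronic energy and the level B3LYP-D3(BJ)/def2-SVP hold for every barrier here. The barriers in the gas phase are 50.2 kcal/mol for the fluoro member and 46.3 kcal/mol for the 3-fluorophenyl member; the 3-fluorophenyl member's is the lower by 3.9 kcal/mol. The fluoro member comes to a barrier of 50.1 kcal/mol in a conductor-like polarizable continuum model of toluene, the 3-fluorophenyl member to one of 46.2 kcal/mol: the 3-fluorophenyl member has the lower one, by 3.9 kcal/mol. The fluoro member's barrier moves by -0.1 kcal/mol from the gas phase to the conductor-like model of toluene, the 3-fluorophenyl member's by -0.1 kcal/mol; the gap, the 3-fluorophenyl member's barrier less the fluoro member's, stays at -3.9 kcal/mol: no move, to the tenth. For the 107 pairs counted in this class, which 71 reactions make up, the median size of a barrier's move is 0.2 kcal/mol, that of a gap's move 0.1 kcal/mol; 0.1 kcal/mol or less holds for eight of ten gaps; where the gap is called in the gas phase, in 45 pairs, the order holds in the conductor-like model of toluene in 44, turns in none and is too close to call in 1; the count holds this pair too. For a further pair of this class, the gap in the conductor-like model of toluene is usually found within 0.1 kcal/mol of the gap in the gas phase; the barriers themselves move at least twice as far: 0.2 kcal/mol in the median against 0.1 kcal/mol; none of these numbers says how accurate the continuum model is. This pair's gap moves by 0.0 kcal/mol, within the 0.1 kcal/mol that eight of ten keep; the 3-fluorophenyl member has the lower barrier in the gas phase and in the conductor-like model of toluene alike: the order holds.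

How often such an estimate holds was counted on some computed cases of the class; for further cases it may hold less often.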